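`C/[C:3]([CH3:6])=[C:5](\C(F)(F)F)[CH:1]=[O:9]`

H6-O9 has to be made and H6-C6 has to be broken in this reaction: `C/[C:3]([CH3:6])=[C:5](\C(F)(F)F)[CH:1]=[O:9]>>C[C:3](=[CH2:6])/[C:5](C(F)(F)F)=[CH:1]\[OH:9]`.

The step drawn here, read from left to right, is a [1,5] sigmatropic shift of hydrogen from a methyl group, cis to the carbonyl group, to the oxygen of an enone or enal, giving a dienol.

What is the molecule on the left? It is `C[C:3]([CH3:6])=[C:5]([CH:1]=[O:9])C(F)(F)F`, an aldehyde in which C1 carries the carbonyl oxygen O9 and the carbon-carbon double bond C3-C5 stands next to the carbonyl group. C6 is one of the two methyl carbons on C3, and H6 is one of its three hydrogens.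

What is the molecule on the right? It is `[CH2:6]=[C:3](C)/[C:5](=[CH:1]\[OH:9])C(F)(F)F`, the dienol, in which O9 is the oxygen of a hydroxyl group on C1 and C6 is a methylene end on C3.

Which other bonds change in the drawing? C6-C3 rises to a double bond, and C5-C1 rises to a double bond. C3-C5 drops to a single bond, and C1-O9 drops to a single bond. On the product side, C3-C5 is the single bond that joins the two new double bonds.

What else sits at the reacting atoms? The trifluoromethyl group stands on C5, and the other methyl group stands on C3. C1 bears one hydrogen of its own on either side of the arrow.

Each reaction energy is the difference between the reactant and the product, each at its lowest located minimum: what the product side has, less what the reactant side has; a single level serves throughout, B3LYP-D3(BJ)/def2-SVP in the gas phase, for geometries and harmonic frequencies too; the class is one in which one molecule becomes another; 298.15 K, every species an ideal gas at 1 atm. This step has an electronic reaction energy of 6.3 kcal/mol; in free energy it stands at 7.7 kcal/mol: a correction of +1.4 kcal/mol. +0.7 kcal/mol is the entropy term by itself: with the count of molecules unchanged, translation carries over and rotation nearly so; zero-point energy and thermal enthalpy make up the other +0.7 kcal/mol of the correction. Over 14,077 computed steps of every class in which one molecule becomes another (up to 26 non-hydrogen atoms), the middle one of the corrections is 0.0 kcal/mol; four in five stay between -1.7 kcal/mol and +2.8 kcal/mol; for any such step of a class not counted here the electronic reaction energy stands as the estimate; margin 2.8 kcal/mol. The 153 steps counted for this class have their median correction at +1.3 kcal/mol, and four in five of the corrections lie between +0.9 kcal/mol and +1.9 kcal/mol; this step lies inside that range. The reaction energy in free energy of a further step of this class is estimated by its electronic reaction energy plus 1.3 kcal/mol, the margin being 0.6 kcal/mol, that range's farthest reach from its median; a margin here is on the correction alone, not on the reaction energy's own accuracy. Here the rule by the count of molecules leaves 6.3 kcal/mol as it stands, and the calculation gives 7.7 kcal/mol: a gap of 1.4 kcal/mol, inside that rule's margin of 2.8 kcal/mol. With the class known, 6.3 kcal/mol plus 1.3 kcal/mol comes to 7.6 kcal/mol, which leaves 0.1 kcal/mol to the computed 7.7 kcal/mol, inside the class's margin of 0.6 kcal/mol; of the two the class's rule lands nearer.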